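`C[Si](C)(C)O[C@:1]1(C)[CH2:6][CH:9]=[N:2]1`

What does the exchange of one group on C1 do to a barrier?

The trimethylsiloxy member runs as `C[Si](C)(C)O[C@:1]1(C)[CH2:6][CH:9]=[N:2]1>>C[Si](C)(C)O/[C:1](C)=[N:2]/[CH:9]=[CH2:6]`. The acetoxy member starts from `CC(=O)O[C@]1(C)CC=N1` and runs as `CC(=O)O[C@:1]1(C)[CH2:6][CH:9]=[N:2]1>>CC(=O)O/[C:1](C)=[N:2]/[CH:9]=[CH2:6]`. In each reactant, C1, C6, C9 and N2 form the ring, C1 also carries a methyl group, and the varied group is bonded to C1 through oxygen. In one member that oxygen bears a trimethylsilyl group, in the other an acetyl group. The two structures differ there and nowhere else.

Which bonds change? Reading across the arrow, C6-C1 breaks and the ring opens. N2-C1 rises to a double bond, C9-N2 drops to a single bond, and C6-C9 rises to a double bond. The varied group stands directly on C1, one end of the breaking bond.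

Two questions are open. How high is the barrier in each member? And how far has C6-C1 gone in each transition state?

Take the barrier. What follows is electronic energy at ωB97M-V/def2-TZVP on geometries from B3LYP-D3(BJ)/def2-SVP in the gas phase, with each barrier counted from the reactant at its lowest located minimum, wherever nothing else is named. In the calculation, going from the acetoxy member to the trimethylsiloxy member lowers the barrier in electronic energy above the reactant at its lowest located minimum at ωB97M-V/def2-TZVP//B3LYP-D3(BJ)/def2-SVP in the gas phase by 6.6 kcal/mol, from 33.3 kcal/mol to 26.7 kcal/mol.

Now C6-C1, the one bond drawn as breaking and the bond that touches the varied group. The bond orders are of Wiberg's kind, in the IAO basis, at B3LYP-D3(BJ)/def2-SVP. How far has this bond come in each member? The share of its change in bond order that C6-C1 has made at the transition state of the acetoxy member, 50%, and that at the transition state of the trimethylsiloxy member, 50%, are about the same.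

Where between reactant and product does each saddle point stand? The transition state is central in both members.

What about the end of the step, where the ring is gone? The trimethylsiloxy product is `[CH2:6]=[CH:9]/[N:2]=[C:1](\C)O[Si](C)(C)C`, and the acetoxy product is `[CH2:6]=[CH:9]/[N:2]=[C:1](\C)OC(C)=O`. Both have an open chain with N2 bonded to C1 and to C9. The reaction energy in electronic energy between the reactant and the product, each at its lowest located minimum at ωB97M-V/def2-TZVP//B3LYP-D3(BJ)/def2-SVP in the gas phase for the acetoxy member, -4.7 kcal/mol, is higher than that for the trimethylsiloxy member, -13.8 kcal/mol.

One question concerns the method: what do the two barriers come to at the level that supplied the geometries? The barrier in electronic energy above the reactant at its lowest located minimum at B3LYP-D3(BJ)/def2-SVP in the gas phase for the trimethylsiloxy member, 23.2 kcal/mol, is lower than that for the acetoxy member, 28.8 kcal/mol.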